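Notes to self on the ring opening of `C[CH:8]1[O:5][NH:7][CH:9](O)[CH2:2]1`. Start with what sits where. The ring has five members: C8, O5, N7, C9 and C2. C8 carries a methyl group and is bonded to the ring oxygen O5. C9 carries a hydroxyl group and is bonded to the ring nitrogen N7, which has a hydrogen of its own. C2 is a plain methylene between C8 and C9. The whole reaction is `C[CH:8]1[O:5][NH:7][CH:9](O)[CH2:2]1>>[H]/[O+]=[CH:9]\[NH:7][O-:5].C[CH:8]=[CH2:2]`. Two ring bonds go: C8-O5 breaks and C9-C2 breaks. That cuts the ring into two fragments, `[CH2:2]=[CH:8]C` from C8 and C2, and `[H]/[O+]=[CH:9]\[NH:7][O-:5]` from C9, N7 and O5. C8-C2 rises to a double bond in the drawn alkene, and so does the bond from C9 to its hydroxyl oxygen in the other drawn fragment. The reacting atoms make up a ring of five atoms at the transition state.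

What would one say from the structures alone? The forecaster reasoned that this is the reverse of a dipolar cycloaddition, so it expected one transition state with no intermediate. The forecaster thought that O5 would take up electron density as its bond to C8 stretches, and that the methyl group would steady the positive character arising on C8. It reasoned that the carbon-oxygen bond should be the more polar and weaker of the two. The hydroxyl group on C9 was thought to help the dipole fragment mainly once the ring has opened. The forecaster concluded that C8-O5 should stretch first and that C9-C2 would come afterwards. The forecaster argued that trading two sigma bonds for two pi bonds should cost energy, so the transition state should lie toward the products. The forecaster judged that the barrier would be of the size common to such ring cleavages, and that the two substituents should trim it somewhat.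

Conventions before any numbers: the level is B3LYP-D3(BJ)/def2-SVP in the gas phase and the energies are given in electronic energy, unless something else is named; a barrier is counted from the minimum at the reactant end of the path. Also, by bond order is meant the Wiberg bond order in the IAO basis, by charge the IAO charge.

Now walk the path from the ring end. The things to watch are the two ring bonds that have to go. Near the start, 1% into the stretch of the path in which the bonds change, the electronic energy at B3LYP-D3(BJ)/def2-SVP in the gas phase stands at 6.4 kcal/mol above the minimum at the reactant end of the path; C8-O5 is 1.58 Å long (bond order 0.86), C9-C2 is 1.57 Å long (0.94). Next question: where is the top? The calculation puts it like this: the transition state lies at 57% of the stretch of the path in which the bonds change. On the position: the blind forecast that the transition state would be late holds: judged by how far the bond changes have come, the transition state is late. The climb comes out as a barrier of 39.3 kcal/mol in electronic energy above the minimum at the reactant end of the path at B3LYP-D3(BJ)/def2-SVP in the gas phase. A single-point check on the same geometry gives a barrier of 48.4 kcal/mol in electronic energy above the minimum at the reactant end of the path at ωB97M-V/def2-TZVP//B3LYP-D3(BJ)/def2-SVP in the gas phase. On the height: the blind forecast of 40.0 kcal/mol for the barrier in electronic energy above the minimum at the reactant end of the path at B3LYP-D3(BJ)/def2-SVP in the gas phase was 0.7 kcal/mol too high, which counts as a hit.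

Past the top, look at what is left of the two ring bonds on the way to the fragments. According to the calculation, 76% into the stretch of the path in which the bonds change, the electronic energy at B3LYP-D3(BJ)/def2-SVP in the gas phase stands at 35.8 kcal/mol above the minimum at the reactant end of the path; C8-O5 is 2.34 Å long (bond order 0.15), C9-C2 is 2.38 Å long (0.16).

How do the two bonds share the work? For one of them, C8-O5 reaches half of its change at 44% of the stretch of the path in which the bonds change. For the other, C9-C2 reaches half of its change at 50% of that stretch. On the sequence: the blind forecast that C8-O5 would change before C9-C2 along the path has the numbers leaning its way: they put C8-O5 ahead, though not by enough on every measure for a firm call. On the shape of the path: the forecast that the path would run in one stage holds: the path runs in one stage.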